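I have one step in front of me: `O(C(C)(C)C)[C@:7]([O-:4])(Oc1ccccc1)[NH2+:6][C@@H](CC1CCCCCCC1)C.c1cc[c:10]([nH:3]c1)=[O:8]>>c1ccccc1O[C@:7]([NH:6][C@H](C)CC1CCCCCCC1)(OC(C)(C)C)[OH:4].[OH:8][c:10]1[n:3]cccc1`. The forecaster pictured a zwitterionic adduct beside a pyridone that could shuttle protons at both of its ends. It reasoned that separating charge across a single carbon would be very costly. It thought that only the contacts with the pyridone would ease that cost.

Now I read the drawn structures myself. C7 carries O4, N6 and two further oxygens, one bearing a phenyl ring and the other a tert-butyl group. N6 bears a positive charge and holds H6. O4 bears a negative charge. In the pyridone, N3 holds H3 and C10 carries O8. Two bonds must form, O4-H3 and H6-O8. Two bonds must break, N6-H6 and N3-H3. In the products O4 holds the former H3 and O8 holds the former H6. That is my reading, and I commit to it. The step is a proton relay through 2-pyridone which converts a zwitterionic tetrahedral adduct into the neutral form.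

The forecaster expected a strong driving force from that cost of separated charge. It expected that force and the close contact of the reacting groups to keep the barrier down. The forecaster reasoned that O4 was the strongest base present. It expected H3 to be roughly shared at the saddle point. The forecaster thought that O8 would turn strongly basic only once the pyridone had lost H3. It expected H6 to sit mostly on N6 at the saddle point. It expected H6-O8 to be a shortened contact there.

I leave the forecast there and turn to the calculation. For the energies, the scale is gas-phase electronic energy, from the reactant-side minimum, where nothing else is named; at the reactant end the molecules lie together as a single complex. The source of both energies and geometries is OrbMol v2, which is a neural network potential. Across the step I find a reaction energy of -0.7 kcal/mol between the minima at either end, with the products together as one complex. At this level, and between these complexes, the driving force is weaker than the forecaster expected. The climb comes out as a barrier of 6.1 kcal/mol. The blind guess of 2.5 kcal/mol for the barrier proved 3.6 kcal/mol too low. The path was traced from one initial conformer.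

Now H3. In the reactant the computation returns N3-H3 of length 1.05 Å at the start of the path. In the product the computed structure shows O4-H3 at 1.00 Å at the path's end. The saddle point shows N3-H3 at 1.38 Å at the transition state and O4-H3 at 1.13 Å in the transition state. The guess of 1.20 Å for O4-H3 ended up 0.07 Å too long.

For the bonds at the transition state, the bond orders are of Wiberg's kind, taken from GFN2-xTB. H3 has two partners there, with N3-H3 with a bond order of 0.33 at the transition state and O4-H3 with a bond order of 0.54. On the heavy atoms I note C7-O4 with a bond order of 1.12 and O8-C10 with a bond order of 1.36.

Now H6. At the saddle point its two partners show N6-H6 with a bond order of 0.65 and H6-O8 with a bond order of 0.23. In the reactant I find N6-H6 at 1.05 Å at the path's start. In the product I find H6-O8 at 1.00 Å at the path's end. At the saddle point the calculation places N6-H6 at 1.13 Å at the saddle point and H6-O8 at 1.43 Å in the transition state. The forecast of 1.50 Å for H6-O8 was 0.07 Å too long. The potential imitates ωB97M-V with def2-TZVPD. The energy of the saddle point was lowered by three tenths of a kcal/mol, a correction fitted to DFT on related steps.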